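`CC(=O)/[CH:5]=[CH:8]/[CH:7]=[CH2:6].c1cc(C[CH:9]=[O:1])co1`

An acetyl group sits on C5, one end of the four-carbon chain C5, C8, C7, C6, whose other end, C6, is a terminal methylene carbon. The aldehyde carbon C9 bears O1 and a methylene group joined to a furan ring. The step as drawn is `CC(=O)/[CH:5]=[CH:8]/[CH:7]=[CH2:6].c1cc(C[CH:9]=[O:1])co1>>CC(=O)[C@H:5]1[CH:8]=[CH:7][CH2:6][O:1][C@H:9]1Cc1ccoc1`. The step drawn here, read from left to right, is a hetero-Diels-Alder reaction of a diene with a heterodienophile. Two bonds form, C5-C9 and C6-O1, and a six-membered ring containing O1 closes. C9-O1 drops to a single bond, as do C5-C8 and C7-C6, while C8-C7 rises to a double bond. The transition state is endo, with the acetyl carbonyl group s-cis to the C5-C8 double bond, and its reacting atoms form a ring of six atoms.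

The forecaster reasoned that the partners were poorly matched electronically. It thought that the acetyl group would pull electron density out of the diene. It also thought that the aldehyde carbonyl was itself an electron-poor partner. The forecaster argued that a carbonyl group would be a poorer dienophile than an alkene because its carbon-oxygen pi bond was strong. It concluded that neither partner was activated for a fast thermal cycloaddition. For the energy balance, a new carbon-carbon and a new carbon-oxygen single bond would be paid for with a carbon-oxygen and a carbon-carbon pi bond. The forecaster expected a smaller release than in an all-carbon cycloaddition because the carbon-oxygen pi bond was strong. Lost conjugation between the acetyl group and the diene should cost a little more, and the reaction should still run downhill.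

What follows is electronic energy at ωB97M-V/def2-TZVP on geometries from B3LYP-D3(BJ)/def2-SVP in the gas phase, with each barrier counted from the separated molecules, wherever nothing else is named. The calculation gives a barrier that comes to 22.7 kcal/mol above the separated molecules, in electronic energy at ωB97M-V/def2-TZVP//B3LYP-D3(BJ)/def2-SVP in the gas phase. The blind forecast of 27.0 kcal/mol for the barrier in electronic energy above the separated molecules at ωB97M-V/def2-TZVP//B3LYP-D3(BJ)/def2-SVP in the gas phase lies 4.3 kcal/mol over the calculated value.

The number depends on the method applied to the fixed structures. Level after level on the same structures (the saddle point and the minima on both sides, from B3LYP-D3(BJ)/def2-SVP), the barrier in electronic energy above the separated molecules in the gas phase reads 16.9 kcal/mol at B3LYP-D3(BJ)/def2-SVP, 21.4 kcal/mol at B3LYP-D3(BJ)/def2-TZVP, 18.8 kcal/mol at M06-2X/6-31G(d), 22.6 kcal/mol at M06-2X/def2-TZVP and 22.7 kcal/mol at ωB97M-V/def2-TZVP. Against the level of the geometries, from B3LYP-D3(BJ)/def2-SVP to B3LYP-D3(BJ)/def2-TZVP//B3LYP-D3(BJ)/def2-SVP the barrier, counted from the separated molecules, rises by 4.5 kcal/mol; both barriers are in electronic energy in the gas phase. Next, from B3LYP-D3(BJ)/def2-SVP to M06-2X/6-31G(d)//B3LYP-D3(BJ)/def2-SVP the barrier, counted from the separated molecules, rises by 1.9 kcal/mol; both barriers are in electronic energy in the gas phase. Likewise, from B3LYP-D3(BJ)/def2-SVP to M06-2X/def2-TZVP//B3LYP-D3(BJ)/def2-SVP the barrier, counted from the separated molecules, rises by 5.7 kcal/mol; both barriers are in electronic energy in the gas phase.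

Continuum models come last. For the polar medium, at B3LYP-D3(BJ)/def2-SVP, in electronic energy, a conductor-like polarizable continuum model of acetonitrile in place of the gas phase raises the barrier, counted from the separated molecules, by 2.8 kcal/mol, and at B3LYP-D3(BJ)/def2-SVP, in electronic energy, the SMD (solvation model based on density) continuum model of acetonitrile in place of the gas phase raises the barrier, counted from the separated molecules, by 2.7 kcal/mol. For the second medium, at B3LYP-D3(BJ)/def2-SVP, in electronic energy, a conductor-like polarizable continuum model of toluene in place of the gas phase raises the barrier, counted from the separated molecules, by 1.5 kcal/mol, and at B3LYP-D3(BJ)/def2-SVP, in electronic energy, the SMD (solvation model based on density) continuum model of toluene in place of the gas phase raises the barrier, counted from the separated molecules, by 2.3 kcal/mol.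

The step ends with a reaction energy that comes to -11.8 kcal/mol between the minima at the two ends of the path, in electronic energy at B3LYP-D3(BJ)/def2-SVP in the gas phase. The same path also has a reaction energy that comes to -14.8 kcal/mol between the minima at the two ends of the path, in electronic energy at ωB97M-V/def2-TZVP//B3LYP-D3(BJ)/def2-SVP in the gas phase. The overall balance comes to a reaction energy that comes to -25.8 kcal/mol between the separate, relaxed molecules of the two sides, in electronic energy at ωB97M-V/def2-TZVP//B3LYP-D3(BJ)/def2-SVP in the gas phase. The blind forecast of -15.0 kcal/mol for the reaction energy in electronic energy between the separate, relaxed molecules of the two sides at ωB97M-V/def2-TZVP//B3LYP-D3(BJ)/def2-SVP in the gas phase lies 10.8 kcal/mol over the calculated value.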